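The bonds to be made in `CC/[CH:9]=[N+:8](/C)[O-:5].CO[C:7]#[C:3]C>>CC[C@H:9]1[N:8](C)[O:5][C:7](OC)=[C:3]1C` are C9-C3 and O5-C7, which form between the two molecules, while C9-N8 drops to a single bond and the triple bond C3-C7 drops to a double bond; none is broken outright. One molecule is a nitrone. Its C9 carries an ethyl group and a hydrogen and is doubly bonded to N8; N8 carries a methyl group and a formal positive charge, and O5, bonded to N8, carries a formal negative charge. The other molecule is an alkyne with two different ends: a methoxy group sits on C7 through its oxygen, and a methyl group sits on C3. The hydrogen on C9 is the only hydrogen on any of the four atoms that gain a new bond. The product carries one new ring of five atoms. In it N8 and O5 are neutral, C9 is a saturated carbon and a stereocentre, and O5 links N8 to C7, which now carries two oxygens and shares its double bond with C3.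

The numbers of 57 reactions of our own computing, each, as drawn, a 1,3-dipolar cycloaddition of a nitrone to an alkyne, stand together on a card (a summary in numbers, counted over reactions of one class) of this reaction's class; all of them pair a nitrone with a disubstituted alkyne. Measured from the separated molecules, every barrier here is an electronic energy at ωB97M-V/def2-TZVP//B3LYP-D3(BJ)/def2-SVP in the gas phase. With 12.0 kcal/mol as their median, eight of ten of the card's barriers fall between 6.5 kcal/mol and 14.5 kcal/mol. For a member left out, the estimate by the others' median lies 2.3 kcal/mol from its calculated barrier on the mean; it comes within two kcal/mol for 61% of the members. Without this reaction in the count the card's median, its estimate, is 11.9 kcal/mol. This reaction's own calculation finds a barrier of 13.8 kcal/mol. That lies inside the span of the card's middle eight tenths. At 1.9 kcal/mol too low, the estimate's miss is about as large as the card's mean error of 2.3 kcal/mol. At the saddle point, the card has C9-C3 between 2.07 Å and 2.28 Å in eight of ten reactions and estimates 2.20 Å; calculated: 2.19 Å; the card has O5-C7 between 2.02 Å and 2.32 Å in eight of ten reactions and estimates 2.12 Å; calculated: 2.29 Å.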